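What could the forecaster see? The structures, the list of changing bonds, the method. No number from the calculation. I start from the same place.

The reactant is `[H]/N=[CH:9]/[O:8][C:6](=C)[N:2](C)O`. The products are `[H]/N=[CH:9]/[N:2](C)O` and `C=[C:6]=[O:8]`. I walk the labels. N2 carries a methyl group and a hydroxy group and is bonded to C6. C6 also bears a terminal methylene and O8. O8 is bonded to C9, the carbon of the imine. The bond N2-C9 forms. The bond C9-O8 breaks. The bond N2-C6 breaks. The reacting atoms N2, C6, O8 and C9 make a ring of four atoms at the saddle point.

Now the forecast. The forecaster reasoned that the lone pair on N2 would attack C9. It reasoned that the imine nitrogen could take up electron density as the new bond grows. The forecaster thought that the small ring would cost energy. It reasoned that two sigma bonds break while only one forms, and that the ketene fragment would be costly to make. The forecaster concluded that the step would run uphill, so the saddle point should look like the products. The forecaster pictured N2-C6 as well stretched there. The new contact N2-C9 was expected to be fairly short already.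

I commit to that and turn to the calculation. I need an energy convention before anything else: barriers are counted from the minimum at the reactant end of the path; unless something else is named they are given in electronic energy, in the gas phase, at ωB97M-V/def2-TZVP//B3LYP-D3(BJ)/def2-SVP. For the climb, the computed path has a barrier in electronic energy above the minimum at the reactant end of the path at ωB97M-V/def2-TZVP//B3LYP-D3(BJ)/def2-SVP in the gas phase that comes to 37.7 kcal/mol. On that height, the blind forecast of 34.0 kcal/mol for the barrier in electronic energy above the minimum at the reactant end of the path at ωB97M-V/def2-TZVP//B3LYP-D3(BJ)/def2-SVP in the gas phase lies 3.7 kcal/mol under the calculated value.

Next the geometry of the saddle point, bond by bond. I take the new bond. The optimised structure has N2-C9 at 1.78 Å at the transition state. The forecast of 1.82 Å for N2-C9 is 0.04 Å longer than the calculated value and counts as a hit.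

Then the bond from nitrogen to the enol carbon. It starts with N2-C6 at 1.41 Å at the reactant end of the path. At the top I find N2-C6 at 1.47 Å at the transition state. For this distance, the forecast of 1.98 Å for N2-C6 is 0.51 Å longer than the calculated value.

The third bond has no forecast number to check, so I only note it. The saddle point shows C9-O8 at 1.74 Å.

How far has each bond come? A definition comes in here: by bond order is meant the Wiberg bond order in the IAO basis, by charge the IAO charge, at B3LYP-D3(BJ)/def2-SVP. N2-C9 stands at 47% of its change in bond order at the transition state. C9-O8 stands at 51% of its change in bond order. N2-C6 stands at 15% of its change in bond order. Over the set, on average the three forming and breaking bonds stand at 38% of their change in bond order.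

What moves in the imaginary mode? The saddle point has a single imaginary frequency of 483i cm-1. In that motion C9-O8 makes up 65% of the stretching of the three forming and breaking bonds in the imaginary mode, and N2-C6 makes up 3% of the stretching of the three forming and breaking bonds in the imaginary mode.

That leaves the place of the saddle point on the path. The blind forecast that the transition state would be late does not hold: this is an early transition state.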